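Start with what you can read off the drawing, `C[Se@@:6](=[O:9])[C:7](C)(C)[CH2:4]C(=O)C(F)(F)F>>C[Se:6][OH:9].C[C:7](C)=[CH:4]C(=O)C(F)(F)F`. Se6 carries a methyl group and O9. C7 carries two methyl groups. C4 carries H4, a second hydrogen and a carbonyl group that ends in a trifluoromethyl group. What has to change? H4-O9 forms, H4-C4 and C7-Se6 break, C4-C7 rises to a double bond, and Se6-O9 drops to a single bond.

The step drawn here, read from left to right, is a selenoxide syn elimination.

The transition state is s-cis: the oxygen of the carbonyl group on C4 stands on the same side of its bond to C4 as the forming double bond C4-C7.

What barrier would you expect from the structures alone? The forecaster reasoned that the trifluoromethyl group would make the carbonyl on C4 strongly electron-withdrawing. H4 should then be acidic and pass easily to the basic oxygen O9. Negative charge building on C4 should spread onto the carbonyl oxygen. The forecaster concluded that these features would lower the barrier.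

And the energy of the whole step? The forecaster reasoned that a weak C7-Se6 bond and the H4-C4 bond would give way to a pi bond and a strong H4-O9 bond. It expected the step to release energy once the two molecules stand apart.

Now you need a convention: unless something else is named, barriers are counted from the reactant at its lowest located minimum and given in electronic energy, in the gas phase, at ωB97M-V/def2-TZVP//B3LYP-D3(BJ)/def2-SVP. The calculation gives a barrier of 10.6 kcal/mol at ωB97M-V/def2-TZVP//B3LYP-D3(BJ)/def2-SVP in the gas phase, in electronic energy, above the reactant at its lowest located minimum. The blind forecast of 15.0 kcal/mol for the barrier in electronic energy above the reactant at its lowest located minimum at ωB97M-V/def2-TZVP//B3LYP-D3(BJ)/def2-SVP in the gas phase lies 4.4 kcal/mol over the calculated value.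

From where else can you count? The path itself supplies a barrier of 10.6 kcal/mol at ωB97M-V/def2-TZVP//B3LYP-D3(BJ)/def2-SVP in the gas phase, in electronic energy, above the minimum at the reactant end of the path.

Now vary the method. Keeping the structures of the saddle point and of the minima on both sides as B3LYP-D3(BJ)/def2-SVP gave them, the barrier in electronic energy above the reactant at its lowest located minimum in the gas phase is 6.1 kcal/mol at B3LYP-D3(BJ)/def2-SVP, 8.2 kcal/mol at B3LYP-D3(BJ)/def2-TZVP, 9.6 kcal/mol at M06-2X/6-31G(d) and 10.6 kcal/mol at ωB97M-V/def2-TZVP. How does each compare with the method that made the geometries? Take the shifts one at a time. From B3LYP-D3(BJ)/def2-SVP to B3LYP-D3(BJ)/def2-TZVP//B3LYP-D3(BJ)/def2-SVP the barrier, counted from the reactant at its lowest located minimum, rises by 2.1 kcal/mol; both barriers are in electronic energy in the gas phase. Likewise, from B3LYP-D3(BJ)/def2-SVP to M06-2X/6-31G(d)//B3LYP-D3(BJ)/def2-SVP the barrier, counted from the reactant at its lowest located minimum, rises by 3.5 kcal/mol; both barriers are in electronic energy in the gas phase.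

Where does the step lead? The path ends with a reaction energy of -9.3 kcal/mol at ωB97M-V/def2-TZVP//B3LYP-D3(BJ)/def2-SVP in the gas phase, in electronic energy, between the minima at the two ends of the path. The calculation also has a reaction energy of -12.5 kcal/mol at B3LYP-D3(BJ)/def2-SVP in the gas phase, in electronic energy, between the minima at the two ends of the path. The products show a reaction energy of -3.7 kcal/mol at ωB97M-V/def2-TZVP//B3LYP-D3(BJ)/def2-SVP in the gas phase, in electronic energy, between the separate, relaxed molecules of the two sides. The blind forecast of -10.0 kcal/mol for the reaction energy in electronic energy between the separate, relaxed molecules of the two sides at ωB97M-V/def2-TZVP//B3LYP-D3(BJ)/def2-SVP in the gas phase lies 6.3 kcal/mol under the calculated value.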